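`N#C/[CH:4]=[CH:9]/[CH:6]=[CH2:5].C/[CH:2]=[CH:1]/C#N`

Let me start with the bonds. C5-C1 forms. C4-C2 forms. These are the two new bonds, and they join the two molecules.

I take the diene `C=C/C=C/C#N`, with labels `N#C/[CH:4]=[CH:9]/[CH:6]=[CH2:5]`. Its chain runs C4, C9, C6, C5. C4 carries the cyano group. C5 is the methylene end. The alkene is `C/C=C/C#N`, with labels `C/[CH:2]=[CH:1]/C#N`. C1 carries its cyano group, C2 its methyl group.

Now the bonds inside each molecule. C5-C6 drops to a single bond. C9-C4 drops to a single bond. C1-C2 drops to a single bond. C6-C9 rises to a double bond. I write the outcome as `C[C@H:2]1[C@H:1](C#N)[CH2:5][CH:6]=[CH:9][C@@H:4]1C#N`, a cyclohexene. Its methyl carbon C2 stands between the two carbons that bear cyano groups, C4 and C1.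

At the saddle point the reacting atoms form a ring of six atoms, and the shape is endo. The saddle point and the minima on both sides were optimised at B3LYP-D3(BJ)/def2-SVP, in the gas phase. Every other level enters as a single point on those geometries.

What is open? How high is the barrier at the geometry's own level? What does each of the other levels give for it? By how much does each differ from the geometry's own level, and which way?

I fix the convention: unless something else is named, an energy here is an electronic energy at B3LYP-D3(BJ)/def2-SVP in the gas phase, and a barrier is counted from the separated molecules.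

Barriers come next, level by level. In the calculation, with the saddle point and the minima on both sides kept as optimised at B3LYP-D3(BJ)/def2-SVP, the barrier in electronic energy above the separated molecules in the gas phase comes to 16.3 kcal/mol at B3LYP-D3(BJ)/def2-SVP, 27.3 kcal/mol at B3LYP/def2-SVP, 19.6 kcal/mol at B3LYP-D3(BJ)/def2-TZVP, 14.4 kcal/mol at PBE0-D3(BJ)/def2-SVP, 21.7 kcal/mol at ωB97M-V/def2-TZVP and 23.2 kcal/mol at ωB97X-D/def2-TZVP.

Reaction energies get their own turn. At the geometry's own level I note a -37.5 kcal/mol reaction energy in electronic energy between the separate, relaxed molecules of the two sides at B3LYP-D3(BJ)/def2-SVP in the gas phase. With the dispersion term left off, the calculation finds a -28.2 kcal/mol reaction energy in electronic energy between the separate, relaxed molecules of the two sides at B3LYP/def2-SVP//B3LYP-D3(BJ)/def2-SVP in the gas phase. The next entry is a -31.0 kcal/mol reaction energy in electronic energy between the separate, relaxed molecules of the two sides at B3LYP-D3(BJ)/def2-TZVP//B3LYP-D3(BJ)/def2-SVP in the gas phase. Then comes a -47.7 kcal/mol reaction energy in electronic energy between the separate, relaxed molecules of the two sides at PBE0-D3(BJ)/def2-SVP//B3LYP-D3(BJ)/def2-SVP in the gas phase. After it stands a -42.2 kcal/mol reaction energy in electronic energy between the separate, relaxed molecules of the two sides at ωB97M-V/def2-TZVP//B3LYP-D3(BJ)/def2-SVP in the gas phase. The list closes with a -40.4 kcal/mol reaction energy in electronic energy between the separate, relaxed molecules of the two sides at ωB97X-D/def2-TZVP//B3LYP-D3(BJ)/def2-SVP in the gas phase.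

Now the shifts, in the same order of levels. I begin with the dispersion term: at B3LYP-D3(BJ)/def2-SVP, in electronic energy, the D3(BJ) dispersion term lowers the barrier, counted from the separated molecules, by 11.0 kcal/mol. I keep going. Set against B3LYP-D3(BJ)/def2-SVP, B3LYP-D3(BJ)/def2-TZVP//B3LYP-D3(BJ)/def2-SVP raises the barrier, counted from the separated molecules, by 3.3 kcal/mol, both in electronic energy in the gas phase. Set against B3LYP-D3(BJ)/def2-SVP, PBE0-D3(BJ)/def2-SVP//B3LYP-D3(BJ)/def2-SVP lowers the barrier, counted from the separated molecules, by 1.9 kcal/mol, both in electronic energy in the gas phase. Two levels are left. Set against B3LYP-D3(BJ)/def2-SVP, ωB97M-V/def2-TZVP//B3LYP-D3(BJ)/def2-SVP raises the barrier, counted from the separated molecules, by 5.4 kcal/mol, both in electronic energy in the gas phase. Set against B3LYP-D3(BJ)/def2-SVP, ωB97X-D/def2-TZVP//B3LYP-D3(BJ)/def2-SVP raises the barrier, counted from the separated molecules, by 6.9 kcal/mol, both in electronic energy in the gas phase.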